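`FC(F)(F)[C:1]([CH:3]=[CH2:7])=[CH2:4].O=C1C=CC(=O)[CH:2]=[C:8]1Br`

Both reactions use the same quinone, `O=C1C=CC(=O)[C:8](Br)=[CH:2]1`, in which C8 carries the bromine and C2 a hydrogen, and both join it to a chain of four carbons, C7, C3, C1 and C4, with two double bonds. Two bonds form, C7-C8 and C4-C2. Each of C1-C4, C7-C3 and C8-C2 drops to a single bond, and C3-C1 rises to a double bond. At the transition state of both, the reacting atoms form a ring of six atoms, and the shape is endo.

One thing differs: the group on C1. The trifluoromethyl member has the diene `[CH2:7]=[CH:3][C:1](=[CH2:4])C(F)(F)F`, and the methoxy member has the diene `[CH2:7]=[CH:3][C:1](=[CH2:4])OC`. C1 gains no new bond of its own. It stands next to C4, one end of a forming bond, and is separated from C7 by C3. How high is the barrier with each group? How far has each new bond come at the transition state, and what charge sits on the reacting carbons?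

The energies here follow one convention: barriers are counted from the separated molecules; unless something else is named they are given in electronic energy, in the gas phase, at ωB97M-V/def2-TZVP//B3LYP-D3(BJ)/def2-SVP. For the change of group, the calculation finds that going from the methoxy member to the trifluoromethyl member raises the barrier in electronic energy above the separated molecules at ωB97M-V/def2-TZVP//B3LYP-D3(BJ)/def2-SVP in the gas phase by 1.1 kcal/mol, from 12.8 kcal/mol to 13.9 kcal/mol.

For the transition states, the charges are IAO charges and the bond orders are of Wiberg's kind, in the IAO basis, at B3LYP-D3(BJ)/def2-SVP. C4 lies beside the substituted carbon. The bond to ask about to begin with is C4-C2. In the optimised structures, the share of its change in bond order that C4-C2 has made at the transition state of the trifluoromethyl member, 42%, is smaller than that at the transition state of the methoxy member, 53%. Then comes C7-C8, at the other end of the diene: the share of its change in bond order that C7-C8 has made at the transition state of the trifluoromethyl member, 28%, is larger than that at the transition state of the methoxy member, 16%. Within the methoxy member, C4-C2 is further along than C7-C8 at the transition state of the methoxy member. As for the point on the path, the transition state is early in both members.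

The carbons of the forming bonds come next. At the carbon beside the group, the charge on C4 at the transition state of the methoxy member, -0.29 e, is more negative than that at the transition state of the trifluoromethyl member, -0.22 e. At the other end of the diene, the charge on C7 at the transition state of the methoxy member, -0.23 e, and that at the transition state of the trifluoromethyl member, -0.23 e, are about the same, and on the quinone side, the charge on C8 at the transition state of the trifluoromethyl member, -0.10 e, is more positive than that at the transition state of the methoxy member, -0.16 e.

Where does the step end? In the calculation, the reaction energy in electronic energy between the separate, relaxed molecules of the two sides at ωB97M-V/def2-TZVP//B3LYP-D3(BJ)/def2-SVP in the gas phase for the trifluoromethyl member, -49.0 kcal/mol, is lower than that for the methoxy member, -46.9 kcal/mol. Beside the opening pair of barriers stands a second pair: the barrier in electronic energy above the separated molecules at B3LYP-D3(BJ)/def2-SVP in the gas phase for the methoxy member, 4.8 kcal/mol, is lower than that for the trifluoromethyl member, 6.7 kcal/mol.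

Does the barrier go along with the progress of C7-C8 at the transition state?

In this pair the lower barrier in electronic energy above the separated molecules at ωB97M-V/def2-TZVP//B3LYP-D3(BJ)/def2-SVP in the gas phase goes with the smaller share of its change in bond order that C7-C8 has made at the transition state.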